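Both members are allyl vinyl ethers, `CO/[CH:4]=[CH:8]/[O:6][CH2:9][CH:3]=[CH2:1]` and `C/[CH:4]=[CH:8]/[O:6][CH2:9][CH:3]=[CH2:1]`, and each rearranges to an aldehyde, as in `CO/[CH:4]=[CH:8]/[O:6][CH2:9][CH:3]=[CH2:1]>>CO[C@@H:4]([CH2:1][CH:3]=[CH2:9])[CH:8]=[O:6]`. The reacting atoms C4, C8, O6, C9, C3 and C1 form a ring of six atoms at the transition state, a chair in both members. C4-C1 forms and O6-C9 breaks. The one change is the group on C4: a methoxy group in one member, a methyl group in the other. It sits directly on an atom that gains a bond, the vinyl carbon that ends up tetrahedral in the aldehyde.

From the structures alone, the forecaster expected the fragment that holds O6 and C4 to take on negative charge at the transition state. The forecaster reasoned that a methyl group on C4 would do little either way. It reasoned that the methoxy oxygen would stabilise the starting alkene through its lone pair, and that this help would be lost as C4 turns tetrahedral. The forecaster thought that the same lone pair would push electron density onto a carbon that was expected to carry negative charge already. The methyl member was therefore expected to have the lower barrier, by a moderate amount.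

For all energies, the level is ωB97M-V/def2-TZVP//B3LYP-D3(BJ)/def2-SVP in the gas phase and the energies are given in electronic energy, unless something else is named; a barrier is counted from the reactant at its lowest located minimum. On the order of the two barriers, the blind forecast that the methyl member would have the lower barrier does not hold: the barrier in electronic energy above the reactant at its lowest located minimum at ωB97M-V/def2-TZVP//B3LYP-D3(BJ)/def2-SVP in the gas phase for the methyl member, 32.1 kcal/mol, is higher than that for the methoxy member, 29.7 kcal/mol. In the calculation, the barrier in electronic energy above the reactant at its lowest located minimum at ωB97M-V/def2-TZVP//B3LYP-D3(BJ)/def2-SVP in the gas phase of the methyl member lies 2.4 kcal/mol above that of the methoxy member. As to the size of the difference, the blind forecast of 2.0 kcal/mol for the gap by which the methyl member would lie below the other, both barriers taken in electronic energy above the reactant at its lowest located minimum at ωB97M-V/def2-TZVP//B3LYP-D3(BJ)/def2-SVP in the gas phase, came out 4.4 kcal/mol too large.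

The group stands on C4. The bond to ask about next is C4-C1, and here C4-C1 at the transition state of the methyl member, 2.35 Å, is shorter than that bond at the transition state of the methoxy member, 2.41 Å. The bond across the ring is O6-C9: the optimised saddle points show an O6-C9 distance of 1.95 Å at the transition state of the methoxy member and an O6-C9 distance of 1.92 Å at the transition state of the methyl member. For how far each bond has come, bond orders are Wiberg bond orders in the IAO basis, at B3LYP-D3(BJ)/def2-SVP. By that count, at the transition state of the methoxy member, O6-C9 is further along than C4-C1, and at the transition state of the methyl member, O6-C9 is further along than C4-C1. Set side by side, the two members are about the same in the share of its change in bond order that C4-C1 has made and the share of its change in bond order that O6-C9 has made, all at the transition state, and the transition state is central in both members. At the end of the step, the reaction energy in electronic energy between the separate, relaxed molecules of the two sides at ωB97M-V/def2-TZVP//B3LYP-D3(BJ)/def2-SVP in the gas phase for the methoxy member, -19.6 kcal/mol, is lower than that for the methyl member, -17.7 kcal/mol. With the energies of the geometry's own method, the barrier in electronic energy above the reactant at its lowest located minimum at B3LYP-D3(BJ)/def2-SVP in the gas phase for the methoxy member, 23.3 kcal/mol, is lower than that for the methyl member, 27.3 kcal/mol. And the length of the forming bond at the transition state? In this pair the lower barrier in electronic energy above the reactant at its lowest located minimum at ωB97M-V/def2-TZVP//B3LYP-D3(BJ)/def2-SVP in the gas phase goes with the longer C4-C1 distance at the transition state.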